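`[O-:8][NH+:9]=[CH2:5].[H]/N=[CH:3]/C`

Five atoms make up the ring at the saddle point of this step: C3, H3, O8, N9 and C5. The two molecules going in are `[CH2:5]=[NH+:9][O-:8]`, which carries a negative oxygen O8 next to a positively charged N9 that is double-bonded to the methylene carbon C5, and `[H]/N=[CH:3]/C`, whose carbon C3 bears a methyl group, a double bond to nitrogen and the hydrogen H3. The product is `[H]/N=[C:3](/C)[CH2:5][NH:9][OH:8]`. Reading one drawing against the other, C5-C3 forms and O8-H3 forms, while C3-H3 breaks. C5-N9 drops to a single bond. The double bond from C3 to its own nitrogen is drawn the same on both sides. In plain terms, H3 is handed from C3 to O8, and C3 picks up the methylene carbon in the same step.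

For somebody who wants to know whether this step is worth trying, the question is how high the barrier is. A second question comes with it: how does that number depend on the level at which it is worked out? The saddle point and the minima on both sides of it were optimised at B3LYP-D3(BJ)/def2-SVP, and every other level is a single point on those structures. A word on conventions is needed here: unless something else is named, an energy here is an electronic energy at B3LYP-D3(BJ)/def2-SVP in the gas phase, and a barrier is counted from the separated molecules.

On its own geometries, the calculation finds a 29.5 kcal/mol barrier in electronic energy above the separated molecules at B3LYP-D3(BJ)/def2-SVP in the gas phase.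

What does the same name without the added term give? That single point yields a 34.3 kcal/mol barrier in electronic energy above the separated molecules at B3LYP/def2-SVP//B3LYP-D3(BJ)/def2-SVP in the gas phase. Set against the starting value, in electronic energy in the gas phase, the change from B3LYP-D3(BJ)/def2-SVP to B3LYP/def2-SVP//B3LYP-D3(BJ)/def2-SVP raises the barrier, counted from the separated molecules, by 4.9 kcal/mol.

Next comes a level that differs in both parts of its name. Here the result is a 34.6 kcal/mol barrier in electronic energy above the separated molecules at M06-2X/def2-TZVP//B3LYP-D3(BJ)/def2-SVP in the gas phase. As for the difference, in electronic energy in the gas phase, the change from B3LYP-D3(BJ)/def2-SVP to M06-2X/def2-TZVP//B3LYP-D3(BJ)/def2-SVP raises the barrier, counted from the separated molecules, by 5.2 kcal/mol.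

The remaining level shares its second part with the one just named. It returns a 34.3 kcal/mol barrier in electronic energy above the separated molecules at ωB97M-V/def2-TZVP//B3LYP-D3(BJ)/def2-SVP in the gas phase. Against the level of the geometries, in electronic energy in the gas phase, the change from B3LYP-D3(BJ)/def2-SVP to ωB97M-V/def2-TZVP//B3LYP-D3(BJ)/def2-SVP raises the barrier, counted from the separated molecules, by 4.9 kcal/mol.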